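Look at what you have on the board: `COC(=O)[C:2](C)=[N+:1]=[N-:3].c1coc([C:6]#[CH:7])n1>>COC(=O)[C@@:2]1(C)[N:1]=[N:3][C:6](c2ncco2)=[CH:7]1`. The diazo partner `COC(=O)[C:2](C)=[N+:1]=[N-:3]` carries a methyl group and a methoxycarbonyl group on C2, the carbon that bonds to C7. Its counterpart `C[C:2](c1ccccc1)=[N+:1]=[N-:3]` keeps the methyl group and has a phenyl group on C2. The alkyne `c1coc([C:6]#[CH:7])n1` stays the same in both reactions, with its oxazole ring on C6. What has changed, then? One group, and you find it directly on a reacting atom. Two bonds form, C2-C7 and N3-C6, and a five-membered ring closes.

What would you expect from the drawings alone? The forecaster reasoned that the ester group would draw electron density off C2 through its carbonyl and would stabilise the reactant. The phenyl group was thought to act as a mild donor toward C2 and to leave the diazo compound less stable. The forecaster expected the phenyl member to have the lower barrier, and it guessed a size for the gap.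

The setting, unless another is named: electronic energy, ωB97M-V/def2-TZVP//B3LYP-D3(BJ)/def2-SVP, the gas phase, with a barrier measured from the separated molecules. On the direction of the effect, the blind forecast that the phenyl member would have the lower barrier holds: the barrier in electronic energy above the separated molecules at ωB97M-V/def2-TZVP//B3LYP-D3(BJ)/def2-SVP in the gas phase for the phenyl member, 12.2 kcal/mol, is lower than that for the methoxycarbonyl member, 15.2 kcal/mol. The blind forecast of 5.0 kcal/mol for the gap by which the phenyl member would lie below the other, both barriers taken in electronic energy above the separated molecules at ωB97M-V/def2-TZVP//B3LYP-D3(BJ)/def2-SVP in the gas phase, came out 2.0 kcal/mol too large, which counts as a hit. How far apart are the two barriers? In the calculation, the barrier in electronic energy above the separated molecules at ωB97M-V/def2-TZVP//B3LYP-D3(BJ)/def2-SVP in the gas phase of the methoxycarbonyl member lies 3.0 kcal/mol above that of the phenyl member.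

Now open up the two transition states. Bond orders are Wiberg bond orders in the IAO basis, at B3LYP-D3(BJ)/def2-SVP. Start with C2-C7, the bond on the atom that carries the group. The two members are about the same in the C2-C7 distance and the mean share of their change in bond order that the two forming bonds have made, all at the transition state. The optimised structure of the methoxycarbonyl member has C2-C7 at 2.16 Å and N3-C6 at 2.36 Å at the transition state of the methoxycarbonyl member, and that of the phenyl member has C2-C7 at 2.16 Å and N3-C6 at 2.40 Å at the transition state of the phenyl member. Now read across at the other end of the dipole: N3-C6 at the transition state of the methoxycarbonyl member, 2.36 Å, is shorter than that bond at the transition state of the phenyl member, 2.40 Å.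

How evenly do the two bonds change? The methoxycarbonyl member shows a synchronicity of 0.80 at the transition state of the methoxycarbonyl member, and the phenyl member shows a synchronicity of 0.75 at the transition state of the phenyl member. And where on the path do these structures stand? The transition state is early in both members.

Where does the step end? The reaction energy in electronic energy between the separate, relaxed molecules of the two sides at ωB97M-V/def2-TZVP//B3LYP-D3(BJ)/def2-SVP in the gas phase for the methoxycarbonyl member, -51.6 kcal/mol, is higher than that for the phenyl member, -56.0 kcal/mol.

How far does the effect hang on the level? You can judge that from one last pair of barriers: the barrier in electronic energy above the separated molecules at B3LYP-D3(BJ)/def2-SVP in the gas phase for the methoxycarbonyl member, 12.0 kcal/mol, is higher than that for the phenyl member, 9.6 kcal/mol.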